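`C[c:2]1[n:1][n:5][n:8](-c2ccc(-c3ccccc3F)cc2)[n:9]1`

I start with the ring. It has five members: one carbon and four nitrogens. C2 carries a methyl group. N8 carries a benzene ring, and that ring bears, para to N8, a second benzene ring with a fluorine ortho to the link. N9 sits between C2 and N8. On the other side of the ring, N1 sits on C2 and N5 sits on N8, and N1 and N5 are joined to each other.

Now the step as drawn: `C[c:2]1[n:1][n:5][n:8](-c2ccc(-c3ccccc3F)cc2)[n:9]1>>C[C:2]#[N+:9][N-:8]c1ccc(-c2ccccc2F)cc1.[N:1]#[N:5]`.

The step drawn here, read from left to right, is a loss of dinitrogen from a 2,5-disubstituted tetrazole to a nitrile imine.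

I read off the changes. C2-N1 breaks. N8-N5 breaks. N1 and N5 leave as dinitrogen. What stays behind is the chain C2, N9, N8, with the methyl group at one end and the aryl group at the other. The drawing puts a positive charge on N9 and a negative charge on N8, and it shows C2-N9 as a triple bond.

Two questions are open. How high is the saddle point on this path? And how far does that number differ from level to level?

The saddle point and the minima on both sides were optimised at B3LYP-D3(BJ)/def2-SVP. Every other level I use is a single point on those geometries.

Energies are given in electronic energy at B3LYP-D3(BJ)/def2-SVP in the gas phase, unless something else is named, and a barrier is counted from the minimum at the reactant end of the path.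

I begin at the geometry's own level. The calculation gives a barrier in electronic energy above the minimum at the reactant end of the path at B3LYP-D3(BJ)/def2-SVP in the gas phase that comes to 38.9 kcal/mol. For the whole step I note an 18.1 kcal/mol reaction energy in electronic energy between the minima at the two ends of the path at B3LYP-D3(BJ)/def2-SVP in the gas phase.

Now I go through the others one at a time, and I settle each before I move on.

I write down a barrier in electronic energy above the minimum at the reactant end of the path at B3LYP/6-31G(d)//B3LYP-D3(BJ)/def2-SVP in the gas phase that comes to 38.3 kcal/mol. Beside it goes a 19.3 kcal/mol reaction energy in electronic energy between the minima at the two ends of the path at B3LYP/6-31G(d)//B3LYP-D3(BJ)/def2-SVP in the gas phase. Going from B3LYP-D3(BJ)/def2-SVP to B3LYP/6-31G(d)//B3LYP-D3(BJ)/def2-SVP, in electronic energy in the gas phase, moves the barrier, counted from the minimum at the reactant end of the path, by 0.6 kcal/mol, which counts as about the same.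

Next I have a barrier in electronic energy above the minimum at the reactant end of the path at M06-2X/6-31G(d)//B3LYP-D3(BJ)/def2-SVP in the gas phase that comes to 47.6 kcal/mol, and with it a 22.4 kcal/mol reaction energy in electronic energy between the minima at the two ends of the path at M06-2X/6-31G(d)//B3LYP-D3(BJ)/def2-SVP in the gas phase. Going from B3LYP-D3(BJ)/def2-SVP to M06-2X/6-31G(d)//B3LYP-D3(BJ)/def2-SVP, in electronic energy in the gas phase, raises the barrier, counted from the minimum at the reactant end of the path, by 8.7 kcal/mol.

I keep that name and change the basis set, and the step now shows a barrier in electronic energy above the minimum at the reactant end of the path at M06-2X/def2-TZVP//B3LYP-D3(BJ)/def2-SVP in the gas phase that comes to 45.3 kcal/mol, along with a 16.2 kcal/mol reaction energy in electronic energy between the minima at the two ends of the path at M06-2X/def2-TZVP//B3LYP-D3(BJ)/def2-SVP in the gas phase. Going from B3LYP-D3(BJ)/def2-SVP to M06-2X/def2-TZVP//B3LYP-D3(BJ)/def2-SVP, in electronic energy in the gas phase, raises the barrier, counted from the minimum at the reactant end of the path, by 6.4 kcal/mol.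

I turn to another name and find a barrier in electronic energy above the minimum at the reactant end of the path at PBE0-D3(BJ)/def2-SVP//B3LYP-D3(BJ)/def2-SVP in the gas phase that comes to 47.3 kcal/mol, next to a 28.1 kcal/mol reaction energy in electronic energy between the minima at the two ends of the path at PBE0-D3(BJ)/def2-SVP//B3LYP-D3(BJ)/def2-SVP in the gas phase. Going from B3LYP-D3(BJ)/def2-SVP to PBE0-D3(BJ)/def2-SVP//B3LYP-D3(BJ)/def2-SVP, in electronic energy in the gas phase, raises the barrier, counted from the minimum at the reactant end of the path, by 8.4 kcal/mol.

I am left with a barrier in electronic energy above the minimum at the reactant end of the path at ωB97M-V/def2-TZVP//B3LYP-D3(BJ)/def2-SVP in the gas phase that comes to 46.7 kcal/mol, and a 20.1 kcal/mol reaction energy in electronic energy between the minima at the two ends of the path at ωB97M-V/def2-TZVP//B3LYP-D3(BJ)/def2-SVP in the gas phase goes beside it. Going from B3LYP-D3(BJ)/def2-SVP to ωB97M-V/def2-TZVP//B3LYP-D3(BJ)/def2-SVP, in electronic energy in the gas phase, raises the barrier, counted from the minimum at the reactant end of the path, by 7.8 kcal/mol.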